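`C[S@@:6]([CH2:2][C:7](Cl)=[CH2:3])=[N:4]C(=O)c1ccncc1`

Sulfur S6 carries a methyl group, the allylic methylene C2 and a doubly bonded nitrogen N4, and N4 carries an acyl group whose carbonyl carbon is bonded to a pyridine ring. C2 is joined to C7, which bears a chlorine atom and a double bond to the methylene end C3. The step as drawn is `C[S@@:6]([CH2:2][C:7](Cl)=[CH2:3])=[N:4]C(=O)c1ccncc1>>C[S:6][N:4](C(=O)c1ccncc1)[CH2:3][C:7](Cl)=[CH2:2]`. As drawn, from left to right, this step is a [2,3] rearrangement of an allyl sulfilimine to an N-allyl sulfenamide. Reading the two sides, C3-N4 forms and C2-S6 breaks, while C3-C7 drops to a single bond and C7-C2 rises to a double bond.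

From these structures the forecaster judged that the nitrogen should act as a good nucleophile toward C3 even with the acyl group attached, and that the departing sulfur should carry the developing positive charge well, but it was mistaken that such a charge develops, since the sulfur starts as the positive end of the sulfilimine and ends neutral. The forecaster expected the chlorine on C7 to have a small net effect, and it thought that the acyl group should change little. The forecaster concluded that the rearrangement should be facile. The forecaster reasoned that a strong carbon-nitrogen bond and a sulfur-nitrogen single bond should replace a weak, charge-separated sulfur-nitrogen double bond and a sulfur-carbon bond. With no medium around the charge-separated reactant, the neutral product should be favoured, and the step should run downhill.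

Unless something else is named, barriers are counted from the reactant at its lowest located minimum and given in electronic energy, in the gas phase, at ωB97M-V/def2-TZVP//B3LYP-D3(BJ)/def2-SVP. The climb to the saddle point comes out as a 28.2 kcal/mol barrier in electronic energy above the reactant at its lowest located minimum at ωB97M-V/def2-TZVP//B3LYP-D3(BJ)/def2-SVP in the gas phase. As to the height of that climb, the blind forecast of 21.0 kcal/mol for the barrier in electronic energy above the reactant at its lowest located minimum at ωB97M-V/def2-TZVP//B3LYP-D3(BJ)/def2-SVP in the gas phase turned out 7.2 kcal/mol too low.

Zero-point energy enters next and gives a 26.9 kcal/mol barrier in electronic energy with zero-point energy above the reactant at its lowest located minimum at ωB97M-V/def2-TZVP//B3LYP-D3(BJ)/def2-SVP in the gas phase. The enthalpy of activation is the enthalpy of the saddle point minus that of the reactant, with zero-point and thermal energy included beside the electronic energy. The enthalpy count stands at a 26.7 kcal/mol barrier in enthalpy above the reactant at its lowest located minimum at ωB97M-V/def2-TZVP//B3LYP-D3(BJ)/def2-SVP in the gas phase. Free energy comes next, as a 27.1 kcal/mol barrier in free energy (harmonic, 1 atm) above the reactant at its lowest located minimum at ωB97M-V/def2-TZVP//B3LYP-D3(BJ)/def2-SVP in the gas phase. The treatment of the low modes gives a 27.0 kcal/mol barrier in free energy (low modes after Grimme, 1 atm) above the reactant at its lowest located minimum at ωB97M-V/def2-TZVP//B3LYP-D3(BJ)/def2-SVP in the gas phase. The change of standard state appears in a 27.1 kcal/mol barrier in free energy (harmonic, 1 M) above the reactant at its lowest located minimum at ωB97M-V/def2-TZVP//B3LYP-D3(BJ)/def2-SVP in the gas phase and a 27.0 kcal/mol barrier in free energy (low modes after Grimme, 1 M) above the reactant at its lowest located minimum at ωB97M-V/def2-TZVP//B3LYP-D3(BJ)/def2-SVP in the gas phase.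

The minimum at the reactant end of the path is a starting point of its own, and from it the calculation counts a 27.9 kcal/mol barrier in electronic energy above the minimum at the reactant end of the path at ωB97M-V/def2-TZVP//B3LYP-D3(BJ)/def2-SVP in the gas phase.

The step ends with a reaction energy of -15.8 kcal/mol in electronic energy between the reactant and the product, each at its lowest located minimum at ωB97M-V/def2-TZVP//B3LYP-D3(BJ)/def2-SVP in the gas phase. The blind forecast of -20.0 kcal/mol for the reaction energy in electronic energy between the reactant and the product, each at its lowest located minimum at ωB97M-V/def2-TZVP//B3LYP-D3(BJ)/def2-SVP in the gas phase turned out 4.2 kcal/mol too low. The path itself closes with a reaction energy of -13.0 kcal/mol in electronic energy between the minima at the two ends of the path at ωB97M-V/def2-TZVP//B3LYP-D3(BJ)/def2-SVP in the gas phase. The same path also carries a reaction energy of -19.7 kcal/mol in electronic energy between the minima at the two ends of the path at B3LYP-D3(BJ)/def2-SVP in the gas phase.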